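Which bonds have to be made and broken in `C/[C:1]([CH3:2])=[CH:7]/[CH:3]=[N:9]/c1ccc(C#N)cc1>>C[C:1](=[CH2:2])/[CH:7]=[CH:3]\[NH:9]c1ccc(C#N)cc1`?

The step drawn here, read from left to right, is a [1,5] sigmatropic shift of hydrogen from a methyl group, cis to the imine carbon and facing the lone pair of nitrogen, to the nitrogen of a 1-azadiene, giving a dienamine.

H2-N9 forms and H2-C2 breaks, as H2 passes from C2 to N9. C2 and N9 are linked through the chain of C1, C7 and C3, and that chain carries the other changes in the drawing.

What is the molecule on the left? In this azadiene, C1-C7 and C3-N9 are drawn as double bonds, joined by the single bond C7-C3. C1 carries two methyl groups: C2, which holds H2 and two further hydrogens, and an unlabelled one. C7 and C3 each carry one hydrogen. N9 carries a phenyl ring with a cyano group para to the nitrogen.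

What is the molecule on the right? In this dienamine, C2-C1 rises to a double bond and C7-C3 rises to a double bond, while C1-C7 drops to a single bond and C3-N9 drops to a single bond.

What stands at the ends of the new chain? C2 is a methylene end with two hydrogens. N9 bears the former H2, C3 and the ring. C1 and N9 are drawn cis across C7-C3.

Each reaction energy is taken between the reactant and the product, each at its lowest located minimum; the energies are electronic, in the gas phase; one set of geometries, optimised at B3LYP-D3(BJ)/def2-SVP, serves both levels.

For this step the calculation gives a reaction energy of 0.5 kcal/mol at M06-2X/def2-TZVP and of 1.9 kcal/mol at ωB97M-V/def2-TZVP: a shift of +1.4 kcal/mol.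

Within the class, over 71 counted steps, the median shift is +1.1 kcal/mol, with eight of ten between +0.7 kcal/mol and +1.4 kcal/mol; this step is among those counted and lies at the upper end of that span.

For a further step in this class, the reaction energy at ωB97M-V/def2-TZVP is estimated as the one at M06-2X/def2-TZVP plus 1.1 kcal/mol, give or take 0.4 kcal/mol, as far as that span reaches from the median; the margin is on the shift between the two levels alone, not on how accurate either level is.

This step by the rule: 0.5 kcal/mol plus 1.1 kcal/mol comes to 1.6 kcal/mol, where ωB97M-V/def2-TZVP gives 1.9 kcal/mol; the two values lie 0.3 kcal/mol apart, inside the margin.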